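Let us put `C=CC#CO` on the board next to `[H]/[O+]=[C-]\C1=CC1` and start where the forecaster started. The forecaster pictured a thermal ring closure that would leave a divalent carbon, next to oxygen, hanging on a small unsaturated ring. To the forecaster both of these features should be costly in energy. It reasoned that a three-membered ring with a double bond inside would sit high in energy, and that a carbene centre would sit high above an alkyne even with a hydroxyl group pushing electrons into it. The forecaster argued that the hydroxyl group would also talk to the alkyne in the open form, so its effect on the climb was expected to be small.

From there the forecaster thought about the way back. It reasoned that reopening the ring should cost next to nothing and should release a great deal of energy. The forecaster concluded that the forward barrier would therefore lie close to the energy difference between the two ends. It inferred that the transition state should look like the closed ring, with the new bond expected to be only somewhat stretched beyond its final length. The barrier itself was expected to be very high.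

Now we read the drawing ourselves, using the labels in `O[C:2]#[C:6][CH:3]=[CH2:8]>>[H]/[O+]=[C-:2]\[C:6]1=[CH:3][CH2:8]1`. C8 is the methylene end of the vinyl group, C3 is its neighbour, and C6 is the alkyne carbon attached to C3. C2 carries the hydroxyl group. The one bond that is new is C8-C6, which forms. With it, C8, C3 and C6 make a ring of three atoms in the product as drawn. The double bond moves too. C3-C8 drops to a single bond. C3-C6 rises to a double bond. As drawn, C2-C6 drops from a triple bond to a single bond, and the bond from C2 to oxygen rises to a double bond. C2 is left outside the ring, drawn with a formal negative charge, and the oxygen beside it is drawn with a formal positive one.

We begin with geometry at the saddle point, whose character is marked by a single imaginary frequency of 553i cm-1. The optimised structure has C8-C6 measuring 1.81 Å at the transition state. Regarding that distance, the forecast of 1.95 Å for C8-C6 was 0.14 Å too long, which counts as a hit. For reference, the closed ring shows C8-C6 measuring 1.54 Å at the product end of the path.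

Next we ask how the electrons are shared out at that point, and we need a convention before going on: the charges are IAO charges and the bond orders are of Wiberg's kind, in the IAO basis, at B3LYP-D3(BJ)/def2-SVP. In the new contact we find a bond order of 0.55 for C8-C6 at the transition state, and C8-C6 has made 62% of its change in bond order. Around the ring the calculation gives a bond order of 1.42 for C3-C6 and a bond order of 1.28 for C3-C8. The exocyclic link carries a bond order of 1.81 for C2-C6. As for the course of these changes, along the path the bonds change in one stage. Where does that put the saddle point along the path? The blind forecast that the transition state would be late holds: the transition state is late.

The charges on the two atoms that join are worth a line. The open form has C8 with a charge of -0.28 e at the reactant end of the path and C6 with a charge of -0.13 e. At the top of the path we see C8 with a charge of -0.16 e at the transition state and C6 with a charge of -0.07 e.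

Only now do we turn to energies, and here is how we count them: barriers are counted from the minimum at the reactant end of the path; unless something else is named they are given in electronic energy, in the gas phase, at ωB97M-V/def2-TZVP//B3LYP-D3(BJ)/def2-SVP. Between the two ends the computation yields a reaction energy of 51.4 kcal/mol in electronic energy between the minima at the two ends of the path at ωB97M-V/def2-TZVP//B3LYP-D3(BJ)/def2-SVP in the gas phase. For the climb, two other functionals come in as a cross-check. One of them returns a barrier in electronic energy above the minimum at the reactant end of the path at B3LYP-D3(BJ)/def2-SVP in the gas phase that comes to 59.7 kcal/mol. The other returns a barrier in electronic energy above the minimum at the reactant end of the path at M06-2X/def2-TZVP//B3LYP-D3(BJ)/def2-SVP in the gas phase that comes to 62.4 kcal/mol. Our reference value is a barrier in electronic energy above the minimum at the reactant end of the path at ωB97M-V/def2-TZVP//B3LYP-D3(BJ)/def2-SVP in the gas phase that comes to 60.9 kcal/mol. The blind forecast of 50.0 kcal/mol for the barrier in electronic energy above the minimum at the reactant end of the path at ωB97M-V/def2-TZVP//B3LYP-D3(BJ)/def2-SVP in the gas phase was 10.9 kcal/mol too low. At this level the barrier also lies further above the reaction energy than the forecaster expected, so reopening the ring costs more than was guessed.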